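`COC(=O)C[N+:2](=[CH2:8])[O-:7].COC(=O)C[C:5]#[CH:6]`

Five atoms make up the ring in which the bonds change: N2, C8, C6, C5 and O7. A list of labels proves nothing until it is checked against the structures, and the reaction as drawn is `COC(=O)C[N+:2](=[CH2:8])[O-:7].COC(=O)C[C:5]#[CH:6]>>COC(=O)C[N:2]1[CH2:8][CH:6]=[C:5](CC(=O)OC)[O:7]1`. As drawn, from left to right, this step is a 1,3-dipolar cycloaddition of a nitrone to an alkyne.

Start the check with `[CH2:8]=[N+:2]([O-:7])CC(=O)OC`. N2 carries the formal positive charge and is double-bonded to the methylene end C8. O7 is held to N2 by a single bond and carries the formal negative charge. A methylene group leading to an ester group also stands on N2. Now `[CH:6]#[C:5]CC(=O)OC`. C5 and C6 share the triple bond, C6 is the terminal carbon with its one hydrogen, and C5 carries a methylene group leading to the second ester group.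

Trust the ring only after walking round it in `COC(=O)C[C:5]1=[CH:6][CH2:8][N:2](CC(=O)OC)[O:7]1`: N2 to C8, C8 to C6, C6 to C5, C5 to O7, and O7 back to N2. Two bonds form, C8-C6 and O7-C5. C8-N2, drawn double on the left, is drawn single on the right. C6-C5, drawn triple on the left, is drawn double on the right. Neither formal charge remains in the drawn ring.

Drawings carry connections and charges; energies and distances need a calculation. The setting, unless another is named: electronic energy, B3LYP-D3(BJ)/def2-SVP, the gas phase, with a barrier measured from the complex of the two partners. Also, by bond order is meant the Wiberg bond order in the IAO basis.

Take the two pairs of atoms that have to meet, C8 with C6 and O7 with C5. How far apart do they stand at a point on the climb? At 26% of the stretch of the path in which the bonds change, the electronic energy at B3LYP-D3(BJ)/def2-SVP in the gas phase is 11.4 kcal/mol above the complex of the two partners, with C8-C6 at 2.38 Å (bond order 0.17), O7-C5 at 2.31 Å (0.15).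

Where, then, does the transition state lie? 39% of the stretch of the path in which the bonds change lies before the transition state. Is that position the whole story of how far the new bonds have come at the saddle point? The two forming bonds have made 30% of their change in bond order at the transition state, on average: by that measure (under 40% early, over 60% late) it is early; where it lies on the way, in per cent of the stretch, is another measure.

How high is this saddle point? The calculation gives a barrier of 13.3 kcal/mol in electronic energy above the complex of the two partners at B3LYP-D3(BJ)/def2-SVP in the gas phase. Beside that figure stands a barrier of 16.2 kcal/mol in electronic energy above the complex of the two partners at ωB97M-V/def2-TZVP//B3LYP-D3(BJ)/def2-SVP in the gas phase. The path runs in one stage.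

Back to the same two pairs of atoms, on the far side of the saddle point. What do C8-C6 and O7-C5 look like there? At 96% of the stretch of the path in which the bonds change, the electronic energy at B3LYP-D3(BJ)/def2-SVP in the gas phase is 32.9 kcal/mol below the complex of the two partners, with C8-C6 at 1.56 Å (bond order 0.98), O7-C5 at 1.52 Å (0.92). From the point at 96% of that stretch the energy has 13.5 kcal/mol yet to fall to the minimum at the product end of the path. The step comes out with a -46.4 kcal/mol reaction energy in electronic energy between the minima at the two ends of the path at B3LYP-D3(BJ)/def2-SVP in the gas phase.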